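Student: What does the path look like when these two molecules react?

Tutor: Let us start at the reactant end of the path, where the two partners still carry every bond as drawn. The step as drawn is `C/[CH:9]=[N+:1](/C)[O-:8].C[C:5](C)=[CH:3]C(F)F>>C[C@H:9]1[N:1](C)[O:8][C@@H:3](C(F)F)[C:5]1(C)C`. Take the left partner, `C/[CH:9]=[N+:1](/C)[O-:8]`, atom by atom. C9 bears a methyl group and a hydrogen and is joined to N1 by a double bond. N1 bears a methyl group and the formal positive charge, and O8, bonded to N1, holds the formal negative charge. The other partner is `C[C:5](C)=[CH:3]C(F)F`. C5 bears two methyl groups and is joined to C3 by a double bond, and C3 bears a hydrogen and the difluoromethyl group.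

Now read across to the right side, `C[C@H:9]1[N:1](C)[O:8][C@@H:3](C(F)F)[C:5]1(C)C`. Two new bonds form, C9-C5 and O8-C3, so a ring of five atoms closes: C9, N1, O8, C3 and C5. C9-N1 drops to a single bond, and so does C5-C3. N1 and O8 carry no formal charge in the ring, and C9 and C3 are drawn as stereocentres.

The step drawn here, read from left to right, is a 1,3-dipolar cycloaddition of a nitrone to an alkene.

Two conventions come next. What follows is electronic energy at B3LYP-D3(BJ)/def2-SVP in the gas phase, with each barrier counted from the complex of the two partners, wherever nothing else is named. The bond orders are of Wiberg's kind, in the IAO basis.

Keep your eye on two pairs of atoms, C9 with C5 and O8 with C3, as we go up from the complex. At 25% of the stretch of the path in which the bonds change, the electronic energy at B3LYP-D3(BJ)/def2-SVP in the gas phase is 14.5 kcal/mol above the complex of the two partners, with C9-C5 at 2.52 Å (bond order 0.13), O8-C3 at 2.32 Å (0.13).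

Where does the transition state lie? The transition state is reached at 51% of the stretch of the path in which the bonds change. How high does it stand? The calculation finds a barrier that comes to 20.7 kcal/mol above the complex of the two partners, in electronic energy at B3LYP-D3(BJ)/def2-SVP in the gas phase. Beside it stands a barrier that comes to 24.7 kcal/mol above the complex of the two partners, in electronic energy at ωB97M-V/def2-TZVP//B3LYP-D3(BJ)/def2-SVP in the gas phase. Is this transition state early or late? Early or late is judged here by the bond orders: on average the two forming bonds have come 41% of their way at the transition state (early under 40%, late over 60%), which makes it central; the place on the way, in per cent of the stretch, is a second measure.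

The saddle point here is the exo one, with the difluoromethyl group as the reference group. The path runs in one stage.

Now take C9-C5 and O8-C3 once more, on the product side of the saddle point. At 99% of the stretch of the path in which the bonds change, the electronic energy at B3LYP-D3(BJ)/def2-SVP in the gas phase is 7.8 kcal/mol below the complex of the two partners, with C9-C5 at 1.63 Å (bond order 0.91), O8-C3 at 1.57 Å (0.88). From the point at 99% of that stretch the energy has 7.1 kcal/mol yet to fall to the minimum at the product end of the path. The calculation gives a reaction energy of -14.9 kcal/mol between the minima at the two ends of the path, in electronic energy at B3LYP-D3(BJ)/def2-SVP in the gas phase.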